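`C1CC1[NH2+:9][BH3-:7].CC[C:4](C(F)(F)F)=[O:5]`

The carbonyl carbon C4 of `CC[C:4](=[O:5])C(F)(F)F` bears a trifluoromethyl group and an ethyl group, and O5 is double-bonded to it. In `O=C(c1ccco1)C(F)(F)F` a 2-furyl ring takes the place of the ethyl group on that same carbon. Both ketones meet `[BH3-:7][NH2+:9]C1CC1`, where N9 carries H9 and a cyclopropyl ring and B7 carries H7. The varied group sits on an atom that gains a bond. The reaction as drawn for the ethyl member is `C1CC1[NH2+:9][BH3-:7].CC[C:4](C(F)(F)F)=[O:5]>>C1CC1[NH:9][BH2:7].CC[C@@H:4](C(F)(F)F)[OH:5]`. H7-C4 forms, H9-O5 forms, B7-H7 breaks and H9-N9 breaks.

What does the swap do to the barrier? From the structures one would expect the ethyl chain to leave the carbonyl highly electrophilic. The forecaster reasoned that the 2-furyl ring would conjugate with the carbonyl and stabilize the planar ketone. It expected that conjugation to be lost as C4 turned tetrahedral on the way to the saddle point. The forecaster concluded that the ethyl member should have the lower barrier, and it guessed a figure for the gap.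

Unless something else is named, an energy here is an electronic energy at ωB97M-V/def2-TZVP on geometries from B3LYP-D3(BJ)/def2-SVP in the gas phase and a barrier is counted from the separated molecules. On the order of the two members, the blind forecast that the ethyl member would have the lower barrier holds: the barrier in electronic energy above the separated molecules at ωB97M-V/def2-TZVP//B3LYP-D3(BJ)/def2-SVP in the gas phase for the 2-furyl member, 1.5 kcal/mol, is higher than that for the ethyl member, -0.8 kcal/mol. The blind forecast of 2.0 kcal/mol for the gap by which the ethyl member would lie below the other, both barriers taken in electronic energy above the separated molecules at ωB97M-V/def2-TZVP//B3LYP-D3(BJ)/def2-SVP in the gas phase, came out 0.3 kcal/mol too small, which counts as a hit. Put as one difference in the calculation, the barrier in electronic energy above the separated molecules at ωB97M-V/def2-TZVP//B3LYP-D3(BJ)/def2-SVP in the gas phase of the ethyl member lies 2.3 kcal/mol below that of the 2-furyl member.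

What do the two transition states look like? Charges are IAO charges and bond orders are Wiberg bond orders in the IAO basis, at B3LYP-D3(BJ)/def2-SVP. The transition state is early in both members.

The varied group stands on C4, the atom that takes H7. How far has H7-C4 come? H7-C4 is further along than H9-N9 at the transition state of the ethyl member, and at the transition state of the 2-furyl member, H9-N9 is less advanced than H7-C4.

The boron end of the same hydrogen comes next. At the transition state of the ethyl member, B7-H7 is further along than H9-N9, and B7-H7 is further along than H9-N9 at the transition state of the 2-furyl member. B7-H7 also stands beside H9-O5: B7-H7 is further along than H9-O5 at the transition state of the ethyl member, and at the transition state of the 2-furyl member, H9-O5 is less advanced than B7-H7.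

The proton moving between N9 and O5 gives one further pair. At the transition state of the ethyl member, H9-O5 and H9-N9 are about equally far along, and H9-O5 and H9-N9 are about equally far along at the transition state of the 2-furyl member.

How do the members stand against each other? The two members are about the same in the share of its change in bond order that H9-O5 has made, the share of its change in bond order that H7-C4 has made, the share of its change in bond order that H9-N9 has made, the share of its change in bond order that B7-H7 has made, the charge on H9, the charge on N9, the charge on B7, the charge on H7 and the charge on O5, all at the transition state. The atom that bears the varied group remains, and the calculation shows C4 with a charge of 0.26 e at the transition state of the ethyl member and C4 with a charge of 0.24 e at the transition state of the 2-furyl member.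

Where does the step end? The reaction energy in electronic energy between the separate, relaxed molecules of the two sides at ωB97M-V/def2-TZVP//B3LYP-D3(BJ)/def2-SVP in the gas phase for the 2-furyl member, -25.8 kcal/mol, is higher than that for the ethyl member, -27.3 kcal/mol.

The method that supplied the geometries comes to its own pair of barriers: the barrier in electronic energy above the separated molecules at B3LYP-D3(BJ)/def2-SVP in the gas phase for the 2-furyl member, -4.3 kcal/mol, is higher than that for the ethyl member, -7.3 kcal/mol.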